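For the step `O=[CH:2][OH:3].N[CH:5]=[O:8]>>O=[C:2]=[O:3].N[CH2:5][OH:8]`, which bonds change, and what does the calculation give for its barrier at two levels of theory, beside the other steps of its class? On the left, C2 of formic acid carries H2, a doubly bonded oxygen and the hydroxyl group O3-H3, and C5 of formamide carries a hydrogen, an amino group and a double bond to O8. This step is classed by the bonds that change in it: a carbon-hydrogen bond forms, a hydrogen-oxygen bond forms, a carbon-hydrogen bond breaks, a hydrogen-oxygen bond breaks, a carbon-oxygen single bond becomes a double bond and a carbon-oxygen double bond becomes a single bond; the other members are steps that start from two molecules, taken from a public data set and computed anew, that share this pattern. The class takes in which changing bonds share an atom and leaves out all else in a structure; in size the members go up to 9 non-hydrogen atoms. C2 and C5 are the only carbon atoms of their molecules, and O3 and O8 sit directly on them. The H2-C2 bond breaks and H2 ends on C5, where the C5-H2 bond forms. The O3-H3 bond breaks and H3 ends on O8, where the O8-H3 bond forms. C2-O3 rises to a double bond, and C5-O8 drops to a single bond. At the saddle point the reacting atoms form a ring of six atoms. New on the right are carbon dioxide, `O=[C:2]=[O:3]`, in which C2 bears two doubly bonded oxygens and no hydrogen, and aminomethanol, `N[CH2:5][OH:8]`, in which C5 bears two hydrogens, the amino group and the hydroxyl group O8-H3. The geometries come from B3LYP-D3(BJ)/def2-SVP; the barriers, electronic energies in the gas phase, count from the separated molecules. At M06-2X/def2-TZVP this step's barrier is 34.2 kcal/mol, at ωB97M-V/def2-TZVP 35.2 kcal/mol: a move by +1.0 kcal/mol. Of its class 30 steps are computed alike: for them that move has a median of +1.1 kcal/mol, and eight of ten lie between +0.3 kcal/mol and +1.7 kcal/mol: this step lies inside that span. For a next step computed alike expect the barrier at ωB97M-V/def2-TZVP within 0.8 kcal/mol of its barrier at M06-2X/def2-TZVP plus the class's median: it held in eight of ten or more of these steps. This step's own two misses: 1.0 kcal/mol with nothing added, 0.1 kcal/mol with the median added (35.3 kcal/mol against 35.2 kcal/mol); the second is within the allowance. This step is itself among the 30 steps counted.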